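Which bonds does the step `C[Si](C)(C)[C:6]#[N+:5][O-:8].CO[C:9]#[CH:1]>>CO[c:9]1[c:6]([Si](C)(C)C)[n:5][o:8][cH:1]1` make, and which does it alter?

The ring of atoms in which the bonds change has five members: C6, N5 and O8 from one reactant, C9 and C1 from the other. The step drawn here, read from left to right, is a 1,3-dipolar cycloaddition of a nitrile oxide to an alkyne.

The first reactant, `C[Si](C)(C)[C:6]#[N+:5][O-:8]`, is trimethylsilyl nitrile oxide. Its C6 carries the trimethylsilyl group and is joined by a triple bond to N5, which bears a formal positive charge. O8 is singly bonded to N5 and bears a formal negative charge. The second reactant, `[CH:1]#[C:9]OC`, is methoxyacetylene, a terminal alkyne: a triple bond joins C9, which carries the methoxy group through its oxygen, to C1, which carries one hydrogen. The product side holds one molecule, `COc1conc1[Si](C)(C)C`, an isoxazole with no formal charges.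

Two bonds form. The new bond C6-C9 joins the carbon with the trimethylsilyl group to the carbon with the methoxy group. The new bond O8-C1 joins the oxygen of the nitrile oxide to the hydrogen-bearing end of the alkyne. C6-N5 drops to a double bond as drawn. C9-C1 also drops to a double bond as drawn.

Geometries, harmonic frequencies and energies are all computed at B3LYP-D3(BJ)/def2-SVP in the gas phase; throughout this class two molecules become one; both reaction energies are taken between the separate, relaxed molecules of the two sides, the reactant side's energy being taken off the product side's; each species counts as an ideal gas at 1 atm, 298.15 K. For this step the calculation gives a reaction energy of -71.9 kcal/mol in electronic energy and of -54.9 kcal/mol in free energy: its correction is +17.0 kcal/mol. Two molecules end as one, so free motion has turned into vibration: the entropy term alone comes to +14.1 kcal/mol; the rest of the correction, +2.9 kcal/mol, is zero-point energy and thermal enthalpy. Whatever the class, over 22,021 computed steps in which two molecules become one, the largest with 28 non-hydrogen atoms, +18.1 kcal/mol is the median correction, and from +16.1 kcal/mol to +19.7 kcal/mol lie four in five; where no class is known, add 18.1 kcal/mol to the electronic reaction energy and keep a margin of 2.0 kcal/mol. That count is mostly of cycloadditions, though, and a whole class of any kind can lie outside its margin, often at about 15 kcal/mol. In this class by itself 231 steps are counted: a median correction of +18.6 kcal/mol, with four in five from +17.1 kcal/mol to +20.4 kcal/mol; this step's own correction lies under that range. The finer rule puts the reaction energy in free energy of a further step of the class at its electronic reaction energy plus 18.6 kcal/mol, margin 1.8 kcal/mol, as far as that range reaches from the median; the margins told here describe the correction's spread, not the reaction energy's accuracy. Worked on this step, the rule by the count of molecules gives -53.8 kcal/mol; computed: -54.9 kcal/mol; 1.1 kcal/mol apart, inside the count's margin of 2.0 kcal/mol. By the class's median, -71.9 kcal/mol plus 18.6 kcal/mol, the estimate for this step is -53.3 kcal/mol: a gap of 1.6 kcal/mol to the computed -54.9 kcal/mol, inside the class's margin of 1.8 kcal/mol; of the two the rule by the count of molecules lands nearer; a step beyond the end of the class's range that lies nearer the median can still lie inside the class's margin, which is that range's longer side.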